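Every bond survives this step, and start and end carry the very same drawing: `[c:7]1(-[c:8]2[cH:4]cc(C#N)[n:2]2[CH3:1])[c:9]([F:3])cc2c([cH:5]1)C(C)(C)C(N2)=O`. What happens here is a biaryl-type turn through the plane. The moving part is the single bond C8-C7, which joins a pyrrole ring at C8 to a benzene ring at C7. That benzene ring is fused to a lactam ring whose saturated carbon carries methyl groups, and the pyrrole ring carries a nitrile on the carbon bonded to N2 opposite C8; both features stand away from the axis. Geometries and energies are those of OrbMol v2, which is a neural network potential. The atoms flanking the axis come next. Around C8-C7, N2 bears a methyl group, C4 bears a hydrogen, C9 bears a fluorine and C5 bears a hydrogen. The turn carries each ring through the plane of its partner, and the neighbours then pair off. In the flat form N2 lines up with C5, and C4 with C9.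

The drawing leaves several things open. How far from a common plane do the rings sit at each end, and do they reach it at the saddle point? Which contact comes closer, H1 on the methyl group against H5, or H4 against the fluorine F3? Does the axis stretch, and does the angle N2-C8-C7 open? How high does the barrier lie, and do start and end lie level?

Take the shape first. The angle between the two ring planes reads 0° at the saddle, against about 55° before the turn and about 55° after the turn. At the transition state the dihedral angle N2-C8-C7-C9 comes to 180°. The contacts come next. At the saddle point, where N2 meets C5, H1···H5 is down to 2.03 Å. At the saddle point, where C4 meets C9, H4···F3 is down to 2.11 Å. The frame around the axis answers as well. The angle N2-C8-C7 reads 125° in the transition structure, against 122° before the turn and 122° after the turn. At the saddle point C8-C7 comes to 1.48 Å; it is 1.47 Å before the turn and 1.47 Å after the turn. The geometries are now in hand. The potential was trained to match ωB97M-V/def2-TZVPD. The energy ledger opens here. The measure is gas-phase electronic energy, from the starting form, if nothing else is said. The turn costs a barrier of 5.3 kcal/mol in electronic energy. The barrier is that of one initial conformer. Adding thermal terms gives 7.0 kcal/mol as the free energy of activation at 298 K (low modes after Grimme). End minus start comes to 0.0 kcal/mol in electronic energy, and the two count as level. In free energy at 298 K, end minus start is 0.0 kcal/mol. A second flat form, N2 beside C9, was left out.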